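What do the drawn structures tell before any number is asked for? The hydrogen member is `[H]/N=[C:2](\C)[CH:4](C)[C-:8]=[NH2+:1]`, and the methyl member is `[H]/N=[C:2](\C)[C:4](C)(C)[C-:8]=[NH2+:1]`. In each, C4 is joined to the imine carbon C2 and to C8, which is drawn with a negative formal charge beside the positively charged N1. The step reads `[H]/N=[C:2](\C)[CH:4](C)[C-:8]=[NH2+:1]>>[H]/N=[C:2](C)/[C:8]([NH2:1])=[CH:4]/C`. C8-C2 forms and C2-C4 breaks, and the three carbons make up the ring of three atoms at the transition state. The one change sits on C4, an atom that gives up a bond: it bears a methyl group and a hydrogen in one member, two methyl groups in the other.

What would one guess from that alone? The forecaster reasoned that a quaternary C4 should give a compressed starting structure, and that moving toward a flatter C4 would relieve this. It expected the two methyl groups to pinch the angle at C4, which should help the small ring to close. It also expected the alkene with four substituents to be the better product, which would bring an easier climb. Against this, the forecaster thought that the extra methyl group would be mildly unfavourable to negative charge growing on C4. On balance it expected the methyl member to have the easier climb, by a small margin.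

How high are the two climbs? A convention has to be fixed before that question: energies are given in electronic energy at ωB97M-V/def2-TZVP//B3LYP-D3(BJ)/def2-SVP in the gas phase, unless something else is named, and a barrier is counted from the minimum at the reactant end of the path. The calculation then finds that the barrier in electronic energy above the minimum at the reactant end of the path at ωB97M-V/def2-TZVP//B3LYP-D3(BJ)/def2-SVP in the gas phase of the methyl member and that of the hydrogen member lie 0.2 kcal/mol apart, which counts as about the same.

What has to be known about the transition states themselves? Another convention: the charges are IAO charges and the bond orders are of Wiberg's kind, in the IAO basis, at B3LYP-D3(BJ)/def2-SVP. The changed group stands on C4. C2-C4 is the bond to ask about, and the calculation finds that at the transition state of the hydrogen member, C2-C4 is less advanced than C8-C2. Across the pair, the two members are about the same in the share of its change in bond order that C8-C2 has made, the share of its change in bond order that C2-C4 has made, the charge on C8 and the charge on C2, all at the transition state. As for the place of the saddle point on the path, the transition state is central in both members. What of the atom that carries the change? There the calculation finds that the charge on C4 at the transition state of the methyl member, 0.06 e, is more positive than that at the transition state of the hydrogen member, -0.11 e.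

Where does each step end? By the calculation, the reaction energy in electronic energy between the minima at the two ends of the path at ωB97M-V/def2-TZVP//B3LYP-D3(BJ)/def2-SVP in the gas phase for the hydrogen member, -33.6 kcal/mol, is lower than that for the methyl member, -32.1 kcal/mol. By this measure and at this level, the guess that the alkene with four substituents would be the better product does not hold.

Does the climb hang on the method chosen? At the level of the geometries the calculation gives a barrier for the hydrogen member of 28.1 kcal/mol in electronic energy above the minimum at the reactant end of the path at B3LYP-D3(BJ)/def2-SVP in the gas phase. Its counterpart is a barrier for the methyl member of 27.3 kcal/mol in electronic energy above the minimum at the reactant end of the path at B3LYP-D3(BJ)/def2-SVP in the gas phase.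

As for the forecast: the blind forecast that the methyl member would have the lower barrier does not hold: the barrier in electronic energy above the minimum at the reactant end of the path at ωB97M-V/def2-TZVP//B3LYP-D3(BJ)/def2-SVP in the gas phase for the hydrogen member, 31.4 kcal/mol, and that for the methyl member, 31.2 kcal/mol, are about the same.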